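Two new bonds have to be made on this board and none has to be broken outright, and the partners that must make them are `c1ccc([C:5]#[N+:1][S-:9])cc1` and `CCO[C:3](C)=[CH2:4]`. Let us read them slowly. C5 bears the phenyl group, N1 stands between C5 and S9, and S9 carries the formal negative charge. On the other molecule, C3 bears the ethoxy group and a methyl group, while C4 is the methylene end. C5 and S9 can meet C3 and C4 in two ways.

We write the one way as `c1ccc([C:5]#[N+:1][S-:9])cc1.CCO[C:3](C)=[CH2:4]>>CCO[C@@:3]1(C)[C:5](c2ccccc2)=[N:1][S:9][CH2:4]1`. Here C5-C3 forms and S9-C4 forms, and we call this the substituted carbon at carbon path. The other way we write as `c1ccc([C:5]#[N+:1][S-:9])cc1.CCO[C:3](C)=[CH2:4]>>CCO[C@@:3]1(C)[S:9][N:1]=[C:5](c2ccccc2)[CH2:4]1`. Here C5-C4 forms and S9-C3 forms, and this is the substituted carbon at sulfur path. The products are `CCO[C@:3]1(C)[CH2:4][S:9][N:1]=[C:5]1c1ccccc1` and `CCO[C@:3]1(C)[CH2:4][C:5](c2ccccc2)=[N:1][S:9]1`, and each of them holds a five-membered ring. Following the atoms round, the one ring runs C3, C5, N1, S9, C4, and the other runs C3, S9, N1, C5, C4. In the one, C3 is joined to C5 and C4 to sulfur. In the other, C3 is joined to S9, and C3 then bears sulfur and oxygen on the same carbon.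

Some things are common to the two paths. C3-C4 drops to a single bond. C5-N1 is drawn triple on the left and double on the right. The nitrogen-sulfur link stays in place, and so does the phenyl group on C5.

What is open, then? How long are the new bonds at each saddle point? How high is each barrier? And what do the atoms carry at those two structures?

For what comes next, the charges are IAO charges and the bond orders are of Wiberg's kind, in the IAO basis, at B3LYP-D3(BJ)/def2-SVP. We start with the substituted carbon at carbon path, where the optimised structure has lengths of 2.24 Å for C5-C3 and 2.60 Å for S9-C4 at the transition state of the substituted carbon at carbon path. Now we go across the board to the other orientation, which shows lengths of 2.17 Å for C5-C4 and 3.06 Å for S9-C3 at the transition state of the substituted carbon at sulfur path. How far along the two paths do these structures stand? The transition state is early in both paths.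

Now for the heights, and we fix our convention: here the level is ωB97M-V/def2-TZVP//B3LYP-D3(BJ)/def2-SVP in the gas phase, energies are told in electronic energy and a barrier is measured from the separated molecules, save where something else is named. How do the two barriers stand against each other? In the calculation, going from the substituted carbon at sulfur path to the substituted carbon at carbon path raises the barrier in electronic energy above the separated molecules at ωB97M-V/def2-TZVP//B3LYP-D3(BJ)/def2-SVP in the gas phase by 4.1 kcal/mol, from 13.1 kcal/mol to 17.2 kcal/mol. Between the two orientations, the substituted carbon at sulfur path is favoured over the substituted carbon at carbon path, of the paths computed. A second pair of barriers stands beside these: the barrier in electronic energy above the separated molecules at B3LYP-D3(BJ)/def2-SVP in the gas phase on the substituted carbon at carbon path, 11.0 kcal/mol, is higher than that on the substituted carbon at sulfur path, 6.4 kcal/mol.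

And the two products? The reaction energy in electronic energy between the separate, relaxed molecules of the two sides at ωB97M-V/def2-TZVP//B3LYP-D3(BJ)/def2-SVP in the gas phase on the substituted carbon at sulfur path, -48.5 kcal/mol, is lower than that on the substituted carbon at carbon path, -45.6 kcal/mol.

Let us go back to the saddle points and look at the atoms taking up the new bonds. At C3 and C4 the substituted carbon at carbon path carries 0.18 e on C3 at the transition state of the substituted carbon at carbon path and -0.35 e on C4. Across the board we have 0.26 e on C3 at the transition state of the substituted carbon at sulfur path and -0.40 e on C4. What about C5, the carbon both paths share? Side by side, the charge on C5 at the transition state of the substituted carbon at carbon path, 0.08 e, is more negative than that at the transition state of the substituted carbon at sulfur path, 0.11 e. That leaves S9, the atom with the formal negative charge in our drawing, and here the charge on S9 at the transition state of the substituted carbon at carbon path, 0.07 e, is more positive than that at the transition state of the substituted carbon at sulfur path, -0.07 e.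

Does the charge on S9 at the transition state go along with the barrier here?

In this pair the lower barrier in electronic energy above the separated molecules at ωB97M-V/def2-TZVP//B3LYP-D3(BJ)/def2-SVP in the gas phase goes with the more negative charge on S9 at the transition state.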